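`CC/[N:9]=[C:2](\C(C)C)[N:5](C)[C:8](C)=O`

An ethyl group on N9, an isopropyl group on C2, and on N5 both a methyl group and an acetyl group: these are the groups on the reacting atoms of `CC/[N:9]=[C:2](\C(C)C)[N:5](C)[C:8](C)=O>>CC[N:9](/[C:2](C(C)C)=[N:5]/C)[C:8](C)=O`. As drawn, from left to right, this step is a 1,3-shift of an acyl group between the two nitrogens of an amidine.

The reactant is a neutral, open-chain amidine. C2 is its central carbon: it bears the isopropyl group and is joined to both nitrogens, by a double bond to N9 and by a single bond to N5. N9 carries the ethyl group as its one further substituent, while N5 carries the methyl group and C8. C8 is the carbonyl carbon of the acetyl group; it bears a methyl group and a doubly bonded oxygen, and its remaining bond goes to N5. As drawn, the ethyl group on N9 stands on the same side of the double bond as the isopropyl group on C2, opposite N5. Neither nitrogen bears a hydrogen, and neither molecule holds a ring or a formal charge.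

Four bonds change, all among C2, N5, N9 and C8. C8-N5 breaks and C8-N9 forms, which moves the acetyl group from one nitrogen to the other, with its methyl group and its oxygen untouched. N5-C2 rises to a double bond and C2-N9 drops to a single bond. The product is an isomer of the reactant and again an amidine: N9 now bears the acetyl group beside the ethyl group, and the methyl group on N5 is drawn on the side of the new double bond opposite N9.

Gas phase, electronic energies, barriers from the reactant at its lowest located minimum; the geometries come from B3LYP-D3(BJ)/def2-SVP. 28.4 kcal/mol at B3LYP/def2-SVP, 28.5 kcal/mol at B3LYP-D3(BJ)/def2-SVP: this step's barrier moves by +0.1 kcal/mol between the two. The class's own record, 49 steps computed alike: a median move of +0.1 kcal/mol, eight of ten from -0.8 kcal/mol to +0.8 kcal/mol: this step lies inside that span. Between B3LYP/def2-SVP and B3LYP-D3(BJ)/def2-SVP the class's median move is small, +0.1 kcal/mol: on a next step of this class computed alike it is the allowance that counts: 0.9 kcal/mol around the barrier at B3LYP/def2-SVP with the median added, as in eight of ten or more of these steps. For this step too the sum came within the allowance: 28.5 kcal/mol, 0.0 kcal/mol from its barrier at B3LYP-D3(BJ)/def2-SVP; with nothing added the two barriers lie 0.1 kcal/mol apart; this step is itself among the 49 steps counted.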